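Which bonds change when these two molecules react, and what does each reacting atom carry?

Begin with the groups in the drawing, `Cl[C:2]#[N+:5][O-:9].FC(F)(F)/[N:1]=[CH:7]/c1ccccc1>>FC(F)(F)[N:1]1[C:2](Cl)=[N:5][O:9][C@@H:7]1c1ccccc1`. In the left-hand molecule a chlorine sits on C2, and C2 is joined by a triple bond to N5, which in turn bears O9; N5 carries a formal positive charge and O9 a formal negative one. In the right-hand molecule a trifluoromethyl group sits on N1, C7 carries one hydrogen and a phenyl ring, and a double bond joins N1 and C7. As drawn, from left to right, this step is a 1,3-dipolar cycloaddition of a nitrile oxide to an imine.

The two ends of the chain C2, N5, O9 are the atoms that bond to the imine. The new bond C2-N1 forms between the chlorine-bearing carbon and the nitrogen that holds the trifluoromethyl group. The new bond O9-C7 forms between the oxygen and the carbon that holds the phenyl ring. C2-N5, a triple bond in the left-hand molecule, is drawn as a double bond in the product. N1-C7 drops to a single bond. The product as drawn is a five-membered ring made up of N1, C2, N5, O9 and C7, and it carries formal charges on none of its atoms. C7 is a stereocentre in the product, drawn as one configuration, with its hydrogen, its phenyl ring, O9 and N1 around it.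

The geometries are those optimised in the gas phase, and a solvent model enters by single-point energies on them; the zero of every barrier is the separated molecules; the barriers told here are electronic energies, all at B3LYP-D3(BJ)/def2-SVP. For this step the calculation gives a barrier of 3.8 kcal/mol in the gas phase and of 6.4 kcal/mol in a conductor-like polarizable continuum model of acetonitrile; the shift with the change of medium is +2.6 kcal/mol. Taking the 73 counted steps of the class together, a median shift of +2.2 kcal/mol is found, and a span of +0.6 kcal/mol to +3.2 kcal/mol for eight of ten; this step belongs to those counted and lies within that span. If a further step of this class is in question, the class's rule gives that step's barrier in the conductor-like model of acetonitrile as the one in the gas phase plus 2.2 kcal/mol; the margin on that is 1.6 kcal/mol (so far does the span reach from its median); the margin is on the shift alone, not on how true the continuum model is; more than half of the median shift is margin here (1.6 kcal/mol of 2.2 kcal/mol): the direction carries to a further step, the size much less so. Worked through for this step, 3.8 kcal/mol plus 2.2 kcal/mol equals 6.0 kcal/mol, while the conductor-like model of acetonitrile gives 6.4 kcal/mol, a distance of 0.4 kcal/mol, inside the margin; the barrier in the gas phase, left as it is, lies 2.6 kcal/mol from the value computed in the conductor-like model of acetonitrile.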